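I start with what the forecaster could see, and what not. It saw the two drawn molecules, the product and the list of bonds that change. It saw no energy, no length and no charge from any calculation.

Here is the step as drawn: `C[C:2]#[CH:8].N[C:9](=O)[O:7]O>>C/[C:2](=[CH:8]/[C:9](N)=O)[O:7]O`. To fix the names, partner A is `N[C:9](=O)[O:7]O`, which bears O7 and C9, and partner B is `[CH:8]#[C:2]C`, which bears C2 and C8. I read the changes off the drawing. C8-C9 forms. C2-O7 forms. C9-O7 breaks. The triple bond C2-C8 drops to a double bond. The outer oxygen of the hydroperoxide group stays on O7. The methyl group sits on C2, and C8 bears the hydrogen. The reacting atoms close a ring of four atoms at the transition state.

Now the forecast. The forecaster reasoned that a closed array of four atoms would have poor orbital overlap. It reasoned that two new bonds would have to form while a strong carbon-oxygen bond breaks. It thought the alkyne would give up a pi bond and get no conjugative help in return at the transition state. Polarity was expected to help only slightly. The forecaster concluded that the barrier should be high. For the geometry, the forecaster thought the oxygen would attack the carbon with the methyl group first, since it judged that carbon the more nucleophilic one, probably mistakenly, as the terminal carbon is normally the nucleophilic end of such an alkyne. On that premise, the bond from oxygen to C2 should be the more advanced one, and the carbon-carbon contact was expected to be the longer of the two. The forecaster pictured the transition state near the middle of the path.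

That is the forecast. I turn to the calculation and begin with geometry. I take the carbon-carbon contact as my opening question. The optimised saddle point has C8-C9 measuring 1.90 Å at the transition state, against C8-C9 measuring 1.47 Å at the product end of the path. On this distance, the blind forecast of 2.15 Å for C8-C9 at the transition state was 0.25 Å too long.

Next the oxygen contact. I find C2-O7 measuring 2.01 Å, and the path ends with C2-O7 measuring 1.34 Å at the product end of the path. The blind forecast of 1.95 Å for C2-O7 at the transition state was 0.06 Å too short, which counts as a hit.

The bond that has to go is the remaining one. It starts as C9-O7 measuring 1.37 Å at the reactant end of the path and stands as C9-O7 measuring 1.60 Å at the transition state.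

What moves along the reaction coordinate? The saddle point carries a single imaginary frequency of 672i cm-1. Within that mode, C8-C9 makes up 57% of the stretching of the three forming and breaking bonds in the imaginary mode, and C2-O7 makes up 28% of the stretching of the three forming and breaking bonds in the imaginary mode.

Lengths tell me where the atoms are. I also want to know how much bonding is there. A word on definitions: charges are IAO charges and bond orders are Wiberg bond orders in the IAO basis, at B3LYP-D3(BJ)/def2-SVP. With that settled, the bond order of C2-O7 at the transition state, 0.29, is smaller than that of C8-C9, 0.45. In terms of progress, C8-C9 stands at 42% of its change in bond order at the transition state, while C2-O7 stands at 25% of its change in bond order. The blind forecast that C2-O7 would be the more advanced bond, and C8-C9 the longer contact, does not hold. For the breaking bond, C9-O7 stands at 37% of its change in bond order. Over the whole set, the three forming and breaking bonds have made 34% of their change in bond order on average. Where the saddle point lies on the path is now the question, and the blind forecast that the transition state would be central does not hold: the transition state is early.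

Does charge move between the two molecules? By the same analysis, partner B has given up 0.16 e of charge at the transition state.

Now the energies. I fix the convention before anything else: unless something else is named, an energy here is an electronic energy at ωB97M-V/def2-TZVP on geometries from B3LYP-D3(BJ)/def2-SVP in the gas phase, and a barrier is counted from the complex of the two partners. What does it cost to bend each molecule into shape? In the calculation, the electronic distortion energy of partner A at B3LYP-D3(BJ)/def2-SVP in the gas phase, 35.4 kcal/mol, is larger than that of partner B, 13.2 kcal/mol. Between the two bent molecules I find an electronic interaction energy of -0.8 kcal/mol between the two distorted partners at the transition state at B3LYP-D3(BJ)/def2-SVP in the gas phase.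

How does the step end? The path closes with a reaction energy in electronic energy between the minima at the two ends of the path at ωB97M-V/def2-TZVP//B3LYP-D3(BJ)/def2-SVP in the gas phase that comes to -28.4 kcal/mol.

The climb itself is what remains. The calculation gives a 58.8 kcal/mol barrier in electronic energy above the complex of the two partners at ωB97M-V/def2-TZVP//B3LYP-D3(BJ)/def2-SVP in the gas phase. Against that number, the blind forecast of 44.0 kcal/mol for the barrier in electronic energy above the complex of the two partners at ωB97M-V/def2-TZVP//B3LYP-D3(BJ)/def2-SVP in the gas phase was 14.8 kcal/mol too low.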